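The groups next to the metal open the reading of this step, in which a ruthenium complex meets a ketone: `O=[N+]([O-])c1cccc([C:2](CCn2ccnc2)=[O:6])c1.[RuH:4]1<-2<-3<-4<-5<-6(<-[NH2:3]CC[N]1S(=O)(=O)c1ccc(C)cc1)<-[c]1(C)[cH]2[cH]3[c]6([cH]5[cH]41)C(C)C>>O=[N+]([O-])c1cccc([C@H:2](CCn2ccnc2)[OH:6])c1.[Ru:4]1<-2<-3<-4<-5<-6([NH:3]CC[N]1S(=O)(=O)c1ccc(cc1)C)<-[cH]1[c]2([cH]3[cH]6[c]4([cH]51)C(C)C)C`. In the starting complex Ru4 holds cymene and a tosylated ethylenediamine. The cymene ring holds Ru4 side-on through its ring carbons and bears a methyl group and an isopropyl group, while the diamine holds Ru4 through the sulfonamide nitrogen and through the amine nitrogen N3. Ru4 also carries the hydrogen H4, and N3 carries the hydrogen H3. Structures and energies were produced by a neural network potential named OrbMol v2. The ketone partner has its carbonyl carbon C2 bonded to O6, and C2 bears a benzene ring with a nitro group in the meta position, along with an ethylene chain that ends at a nitrogen of an imidazole ring. What happens here is the reduction of a carbonyl group by a ruthenium hydride and the amine bound beside it. Which atoms change partners? In the drawing C2-H4 and O6-H3 form while Ru4-H4 and N3-H3 break. The drawing leaves several matters open. Do the partners stay together or drift apart? The two molecules make up a single complex at the start and at the end. This is one step of the cycle, from a complex taken as already formed. How do they lie against each other? In the arrangement computed, the aromatic ring on C2 faces the ring ligand of Ru4. What can be said of the geometry in the starting form and in the final form? No bond lengths are given for the start and the end, as too few were checked. How far has each hydrogen travelled at the top of the barrier? C2-H4 is 1.19 Å at the top of the barrier, and Ru4-H4 comes to 1.97 Å at the top of the barrier. O6-H3 is 1.30 Å at the top of the barrier, and at the top of the barrier N3-H3 stands at 1.19 Å. At the saddle point the hydride lies nearer to carbon than to the metal but still bridges both, and the proton is on the move. What of the frame around them? O6-C2 comes to 1.34 Å at the top of the barrier, and Ru4-N3 is 2.08 Å at the top of the barrier. At the top of the barrier the angle Ru4-H4-C2 comes to 149°, and the angle N3-H3-O6 measures 165° at the top of the barrier. Do both hydrogens cross in a single event, or does the hydride go first? A stop on the way, at an ion pair in which only the hydride has moved, is not ruled out by this method, and it would mean a second saddle point. What does the step cost in energy? OrbMol v2 approximates ωB97M-V/def2-TZVPD, and a small network trained at this level on like steps corrected its electronic energies. Zero-point energy is missing from the electronic energies, and a hydrogen moves in this step. Barriers are counted from the starting form, in gas-phase electronic energy. The path from the starting form passes over an activation barrier of 14.8 kcal/mol. Just one starting arrangement and conformer of the partners was followed. In the final form the ketone has become a secondary alcohol, and N3 remains on Ru4 as an amido nitrogen. The second minimum sits 5.2 kcal/mol above the first.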